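Start with the drawings. `C[C@H:4]1[CH:3]=[CH:2][CH2:9][N:8]=[N:1]1` and `CC(=O)c1ccc([C@@H:4]2[CH:3]=[CH:2][CH2:9][N:8]=[N:1]2)cc1` are the same six-membered ring, with one nitrogen-nitrogen double bond and one carbon-carbon double bond. C4 is bonded to N1 and C3, and it carries the group that varies: methyl in one member, 4-acetylphenyl in the other. C9 is a plain methylene bonded to N8 and C2. The methyl case in full: `C[C@H:4]1[CH:3]=[CH:2][CH2:9][N:8]=[N:1]1>>C/[CH:4]=[CH:3]/[CH:2]=[CH2:9].[N:8]#[N:1]`. C4-N1 and C9-N8 break, and N8-N1 rises to a triple bond and leaves as dinitrogen. C4-C3 and C2-C9 each rise to a double bond, and C3-C2 drops to a single bond. C4 loses a bond, so the change sits directly on a reacting atom.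

The forecaster reasoned that an aryl ring on C4 would delocalize whatever radical character developed at that carbon. It reasoned that the ring would also extend the conjugation of the forming diene. The forecaster thought the para acetyl group should add to this. A methyl group should offer only weak stabilisation by comparison. The forecaster expected the 4-acetylphenyl member to have the lower barrier, and it guessed a size for the gap.

The level is ωB97M-V/def2-TZVP//B3LYP-D3(BJ)/def2-SVP in the gas phase and the energies are given in electronic energy, unless something else is named; a barrier is counted from the reactant at its lowest located minimum. The blind forecast that the 4-acetylphenyl member would have the lower barrier holds: the barrier in electronic energy above the reactant at its lowest located minimum at ωB97M-V/def2-TZVP//B3LYP-D3(BJ)/def2-SVP in the gas phase for the 4-acetylphenyl member, 9.3 kcal/mol, is lower than that for the methyl member, 11.8 kcal/mol. The barrier in electronic energy above the reactant at its lowest located minimum at ωB97M-V/def2-TZVP//B3LYP-D3(BJ)/def2-SVP in the gas phase of the 4-acetylphenyl member lies 2.5 kcal/mol below that of the methyl member. On the size of that gap, the blind forecast of 3.0 kcal/mol for the gap by which the 4-acetylphenyl member would lie below the other, both barriers taken in electronic energy above the reactant at its lowest located minimum at ωB97M-V/def2-TZVP//B3LYP-D3(BJ)/def2-SVP in the gas phase, came out 0.5 kcal/mol too large, which counts as a hit. For comparison, the barrier in electronic energy above the reactant at its lowest located minimum at B3LYP-D3(BJ)/def2-SVP in the gas phase for the 4-acetylphenyl member, 5.8 kcal/mol, is lower than that for the methyl member, 8.4 kcal/mol.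

Now the two transition states. Bond orders are Wiberg bond orders in the IAO basis and charges are IAO charges, at B3LYP-D3(BJ)/def2-SVP. Begin at the carbon that carries the group, with C4-N1, and with the two nitrogens: the two members are about the same in the share of its change in bond order that C4-N1 has made, the charge on N8 and the charge on N1, all at the transition state. The other bond that breaks is C9-N8, at the methylene end of the ring. The share of its change in bond order that C9-N8 has made at the transition state of the methyl member, 36%, is larger than that at the transition state of the 4-acetylphenyl member, 24%. How evenly do the two bonds go? C4-N1 and C9-N8 are about equally far along at the transition state of the methyl member.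

What about the charge on the carbon that holds the group? The charge on C4 at the transition state of the 4-acetylphenyl member, -0.10 e, is more negative than that at the transition state of the methyl member, -0.06 e. At C9 the calculation has C9 with a charge of -0.21 e at the transition state of the methyl member and C9 with a charge of -0.19 e at the transition state of the 4-acetylphenyl member. Where on the path do these saddle points sit? The transition state is early in both members.

And where does the step end? Each member gives dinitrogen and a diene, `C=C/C=C/C` or `C=C/C=C/c1ccc(C(C)=O)cc1`. For these two, the reaction energy in electronic energy between the separate, relaxed molecules of the two sides at ωB97M-V/def2-TZVP//B3LYP-D3(BJ)/def2-SVP in the gas phase for the 4-acetylphenyl member, -41.1 kcal/mol, is lower than that for the methyl member, -37.0 kcal/mol.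

Does the share of C9-N8 at the transition state go along with the barrier in this pair?

In this pair the lower barrier in electronic energy above the reactant at its lowest located minimum at ωB97M-V/def2-TZVP//B3LYP-D3(BJ)/def2-SVP in the gas phase goes with the smaller share of its change in bond order that C9-N8 has made at the transition state.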